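At the saddle point of `C/[N:6]=[N+:9](\C)[N-:7]C(=O)C(F)(F)F.COC(=O)[CH:2]=[CH2:4]>>COC(=O)[C@H:2]1[N:7](C(=O)C(F)(F)F)[N:9](C)[N:6](C)[CH2:4]1`, the reacting atoms N6, N9, N7, C2 and C4 form a ring of five atoms, and every bond that changes lies in this ring. The transition state is exo, and in it the ester carbonyl group is s-cis to the reacting C4-C2 double bond.

What do the two reactants bring to this ring? One reactant, `C/[N:6]=[N+:9](\C)[N-:7]C(=O)C(F)(F)F`, is a chain of three nitrogens. N6 carries a methyl group and a double bond to N9. N9 carries a second methyl group and the formal positive charge. N7 carries the formal negative charge and a trifluoroacetyl group. The other reactant, `[CH2:4]=[CH:2]C(=O)OC`, is methyl acrylate. Its carbon-carbon double bond joins C2, which carries the methyl ester group, to the methylene end C4.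

Which new bonds close the ring? The two ends of the nitrogen chain meet the two ends of the alkene. N6-C4 forms at the methylene end, and N7-C2 forms at the carbon with the ester group.

What becomes of the bonds already present? N6-N9 drops to a single bond, and C4-C2 drops to a single bond. N9-N7 is drawn as a single bond in reactant and product alike. The formal charges on N9 and N7 are gone in the drawn product.

What does the product look like? `COC(=O)[C@@H:2]1[CH2:4][N:6](C)[N:9](C)[N:7]1C(=O)C(F)(F)F` is a saturated ring of five atoms, with three nitrogens in a row and two carbons. N7 keeps the trifluoroacetyl group and stands next to C2, the ring carbon with the ester group and one hydrogen. N9 and N6 each keep a methyl group, and C4 is a ring methylene joined to N6.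

How high is the barrier to this ring closure? Energies are electronic, at B3LYP-D3(BJ)/def2-SVP; the barrier is counted from the complex of the two partners; each number in a solvent rests on single points at the gas-phase geometries and is set against the gas phase; 0.5 kcal/mol or less counts as about the same. The calculation gives this step a barrier of 11.9 kcal/mol in the gas phase.

With the conductor-like model, acetonitrile raises the barrier by 0.5 kcal/mol; toluene raises it by 0.3 kcal/mol: both count as about the same as in the gas phase. With SMD, acetonitrile raises the barrier by 0.3 kcal/mol; toluene lowers it by 0.2 kcal/mol: both count as about the same as in the gas phase. Which of the two continuum models is used, the conductor-like one or SMD, moves the barrier by no more than 0.5 kcal/mol for either solvent.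

Charges are IAO charges. The labelled atoms are the chain nitrogens N6, N9 and N7 and the alkene carbons C2 and C4; at them N6-C4 forms, N7-C2 forms, N6-N9 drops to a single bond and C4-C2 drops to a single bond. At the transition state the labelled atoms bear 0.28 e less charge, signs aside, than at the reactant end of the path. In every 100 steps computed alike whose labelled atoms bear over 0.10 e less charge, signs aside, at the transition state, acetonitrile in the conductor-like model lowers the barrier in 31, raises it in 34 and leaves it about the same in 35: this step belongs to the 35 with about the same barrier; in SMD acetonitrile leaves this step's barrier about the same.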